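`CO[C:7]1=[C:9](C(F)(F)F)[O:8][C:6](=[O:2])[C:1]1=[O:4]`

Note to self, for the next time I open this: start with the ring. It has five atoms: C7, C9, O8, C6 and C1. C7 carries the methoxy group, C9 carries the trifluoromethyl group, and a double bond joins those two carbons. O8 is the ring oxygen, linking C9 to C6. C6 and C1 are neighbouring carbonyl carbons, with O2 on C6 and O4 on C1. So C6 is bonded to the ring oxygen, to its own carbonyl oxygen and to C1.

The step as drawn: `CO[C:7]1=[C:9](C(F)(F)F)[O:8][C:6](=[O:2])[C:1]1=[O:4]>>CO[C:7]([C:9](C(F)(F)F)=[O:8])=[C:1]=[O:4].[C-:6]#[O+:2]`

As drawn, from left to right, this step is a loss of carbon monoxide from a furan-2,3-dione to an alpha-oxoketene.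

Reading the two sides against each other, O8-C6 breaks and C6-C1 breaks. Both of those bonds are ring bonds at C6, so the ring opens and C6 leaves with O2 as a separate molecule in the same step. No new bond joins two atoms that were apart. In the open chain, O8-C9 rises to a double bond, C1-C7 rises to a double bond, and C7-C9 drops to a single bond; in the departing molecule, C6-O2 rises to a triple bond. The methoxy group stays on C7, which now stands between C9 and C1, and the trifluoromethyl group stays on C9.

The saddle point and the minima on both sides were optimised at B3LYP-D3(BJ)/def2-SVP. Every other level here is a single point on those structures. How high is the barrier at each level? How large is the reaction energy at each? And how far does each level's barrier lie from the one at the level of the optimisation?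

Energies are given in electronic energy at B3LYP-D3(BJ)/def2-SVP in the gas phase, unless something else is named, and a barrier is counted from the reactant at its lowest located minimum.

The saddle point comes with a 29.5 kcal/mol barrier in electronic energy above the reactant at its lowest located minimum at B3LYP-D3(BJ)/def2-SVP in the gas phase. Keeping the basis set, the first single point brings a 30.2 kcal/mol barrier in electronic energy above the reactant at its lowest located minimum at B3LYP/def2-SVP//B3LYP-D3(BJ)/def2-SVP in the gas phase. With another basis set, the calculation has a 25.5 kcal/mol barrier in electronic energy above the reactant at its lowest located minimum at B3LYP-D3(BJ)/def2-TZVP//B3LYP-D3(BJ)/def2-SVP in the gas phase. Last comes a change of both functional and basis set, with a 27.6 kcal/mol barrier in electronic energy above the reactant at its lowest located minimum at M06-2X/6-311+G(d,p)//B3LYP-D3(BJ)/def2-SVP in the gas phase.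

Now the other end of the step, the open chain and the departed molecule against the ring. Here the calculation arrives at a reaction energy in electronic energy between the separate, relaxed molecules of the two sides at B3LYP-D3(BJ)/def2-SVP in the gas phase that comes to 24.8 kcal/mol. The same single points, in the same order, start with a reaction energy in electronic energy between the separate, relaxed molecules of the two sides at B3LYP/def2-SVP//B3LYP-D3(BJ)/def2-SVP in the gas phase that comes to 22.1 kcal/mol. Next stands a reaction energy in electronic energy between the separate, relaxed molecules of the two sides at B3LYP-D3(BJ)/def2-TZVP//B3LYP-D3(BJ)/def2-SVP in the gas phase that comes to 17.7 kcal/mol. The last of them brings a reaction energy in electronic energy between the separate, relaxed molecules of the two sides at M06-2X/6-311+G(d,p)//B3LYP-D3(BJ)/def2-SVP in the gas phase that comes to 15.6 kcal/mol.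

Back to the barrier for the shifts, in the same order of levels, beginning with the basis set kept. Here, set against B3LYP-D3(BJ)/def2-SVP, B3LYP/def2-SVP//B3LYP-D3(BJ)/def2-SVP moves the barrier, counted from the reactant at its lowest located minimum, by 0.7 kcal/mol, which counts as about the same, both in electronic energy in the gas phase. For the other basis set, set against B3LYP-D3(BJ)/def2-SVP, B3LYP-D3(BJ)/def2-TZVP//B3LYP-D3(BJ)/def2-SVP lowers the barrier, counted from the reactant at its lowest located minimum, by 4.0 kcal/mol, both in electronic energy in the gas phase. And for the last single point on these structures, set against B3LYP-D3(BJ)/def2-SVP, M06-2X/6-311+G(d,p)//B3LYP-D3(BJ)/def2-SVP lowers the barrier, counted from the reactant at its lowest located minimum, by 1.9 kcal/mol, both in electronic energy in the gas phase.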